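Start with the ring of atoms in which the bonds change, and read it off the drawing: `C[N-:9][N+:1]#[C:3]c1ccccc1F.FC(F)(F)[N:4]=[CH2:2]>>C[N:9]1[N:1]=[C:3](c2ccccc2F)[N:4](C(F)(F)F)[CH2:2]1`. Follow N9, N1, C3, N4 and C2, and you find a five-membered ring in the product. As drawn, from left to right, this step is a 1,3-dipolar cycloaddition of a nitrile imine to an imine. Partner A is `C[N-:9][N+:1]#[C:3]c1ccccc1F`, which bears N1, C3 and N9, and partner B is `[CH2:2]=[N:4]C(F)(F)F`, which bears C2 and N4.

What has to happen? Two bonds form, C3-N4 and N9-C2. N4-C2 drops to a single bond, and C3-N1, drawn triple on the left, is drawn double on the right. Now look at the groups: N9 carries a methyl group, C3 a fluorophenyl ring and N4 the trifluoromethyl group, while C2 is a methylene end. That leaves you with some open questions. How far have the new bonds come at the transition state, which partner gives up charge, and how high is the climb?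

Where are the atoms at the saddle point? The calculation has 2.38 Å for C3-N4 and 2.13 Å for N9-C2 at the transition state. Compare the product: a C3-N4 distance of 1.44 Å at the product end of the path and an N9-C2 distance of 1.46 Å.

How far has each bond come? For this, note that bond orders are Wiberg bond orders in the IAO basis and charges are IAO charges, at B3LYP-D3(BJ)/def2-SVP. The optimised structure carries a C3-N4 bond order of 0.18 at the transition state and an N9-C2 bond order of 0.34. As for progress, C3-N4 has covered 16% of the way to its product bond order, and N9-C2 has covered 28% of the way to its product bond order. On average the two forming bonds stand at 22% of their change in bond order, and this is an early transition state. The path has a single stage.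

And the bonds that lose order? You read a C3-N1 bond order of 2.13 at the transition state, an N4-C2 bond order of 1.59 and an N9-N1 bond order of 1.38.

Which partner gives electrons? Partner A has given up 0.20 e of charge at the transition state, and partner B has taken up 0.20 e of charge at the transition state.

What does it cost to bend each partner into shape? For the energies, unless the sentence names something else, read every energy as electronic energy at ωB97M-V/def2-TZVP on geometries from B3LYP-D3(BJ)/def2-SVP in the gas phase and every barrier as measured from the complex of the two partners. The bill opens with 11.2 kcal/mol of electronic energy to distort partner A into its transition-state shape at B3LYP-D3(BJ)/def2-SVP in the gas phase. Next comes 5.9 kcal/mol of electronic energy to distort partner B into its transition-state shape at B3LYP-D3(BJ)/def2-SVP in the gas phase. Against these, the calculation sets an electronic interaction energy of -23.8 kcal/mol between the two distorted partners at the transition state at B3LYP-D3(BJ)/def2-SVP in the gas phase.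

How high is the step, then? The computed answer is a barrier that comes to 3.6 kcal/mol above the complex of the two partners, in electronic energy at ωB97M-V/def2-TZVP//B3LYP-D3(BJ)/def2-SVP in the gas phase.

Where does it end? The path closes with a -57.3 kcal/mol reaction energy between the minima at the two ends of the path, in electronic energy at ωB97M-V/def2-TZVP//B3LYP-D3(BJ)/def2-SVP in the gas phase.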